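Notes for later, boron shift series. Two members to hold side by side from the outset: the 4-nitrophenyl one, `C[B:8]([CH2:3][C:9]#[N:1])c1ccc([N+](=O)[O-])cc1`, and the (trimethylsilyl)methyl one, `C[B:8]([CH2:3][C:9]#[N:1])C[Si](C)(C)C`. In both, B8 carries a methyl group, the group that varies, and C3, a methylene carbon joined to the cyano group made of C9 and N1.

The step as drawn, here for the cyclopentyl member: `C[B:8](C1CCCC1)[CH2:3][C:9]#[N:1]>>C[B:8](C1CCCC1)[N:1]=[C:9]=[CH2:3]`. Boron moves along the chain from C3 to N1, in one step and in all ten members. B8-N1 forms and B8-C3 breaks. C3-C9 rises to a double bond, and C9-N1 goes from triple to double as drawn.

The chain of B8, C3, C9 and N1 is common to all ten. Only the group on B8 differs, and it sits directly on the atom that swaps partners. Sorting by the atom bound to B8 gives two groups. Seven members join B8 to a carbon of a benzene ring. The 4-nitrophenyl, 4-acetylphenyl, 4-methylphenyl and 4-methoxyphenyl groups have their substituent para to boron. The 3-chlorophenyl group, `C[B:8]([CH2:3][C:9]#[N:1])c1cccc(Cl)c1`, and the 3-methoxyphenyl group have it meta to boron. The 2-methoxyphenyl group, `COc1ccccc1[B:8](C)[CH2:3][C:9]#[N:1]`, has it on the neighbouring ring carbon, so the methoxy group appears at three places. The other three members join B8 to a saturated carbon: the cyclopentyl group, a ring of five carbons; the benzyl group, `C[B:8]([CH2:3][C:9]#[N:1])Cc1ccccc1`, with a methylene between B8 and the phenyl ring; and the (trimethylsilyl)methyl group, with a methylene between B8 and silicon.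

How high are the barriers, and what changes along with them? Unless something else is named, an energy here is an electronic energy at ωB97M-V/def2-TZVP on geometries from B3LYP-D3(BJ)/def2-SVP in the gas phase and a barrier is counted from the reactant at its lowest located minimum. The lowest barrier in electronic energy above the reactant at its lowest located minimum at ωB97M-V/def2-TZVP//B3LYP-D3(BJ)/def2-SVP in the gas phase in the series is 25.0 kcal/mol, for the 4-nitrophenyl member. The highest barrier in electronic energy above the reactant at its lowest located minimum at ωB97M-V/def2-TZVP//B3LYP-D3(BJ)/def2-SVP in the gas phase in the series is 31.1 kcal/mol, for the (trimethylsilyl)methyl member. Between these two lies a range of 6.1 kcal/mol between the lowest and the highest value of the barrier in electronic energy above the reactant at its lowest located minimum at ωB97M-V/def2-TZVP//B3LYP-D3(BJ)/def2-SVP in the gas phase in the series.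

Now the members in between. For the cyclopentyl and 4-methoxyphenyl groups, the barrier in electronic energy above the reactant at its lowest located minimum at ωB97M-V/def2-TZVP//B3LYP-D3(BJ)/def2-SVP in the gas phase for the cyclopentyl member, 28.3 kcal/mol, and that for the 4-methoxyphenyl member, 28.9 kcal/mol, are about the same. Across the two kinds of link to boron, the barrier in electronic energy above the reactant at its lowest located minimum at ωB97M-V/def2-TZVP//B3LYP-D3(BJ)/def2-SVP in the gas phase for the 4-methylphenyl member, 27.8 kcal/mol, and that for the benzyl member, 27.3 kcal/mol, are about the same. Turning to two rings with substituents at different places, the barrier in electronic energy above the reactant at its lowest located minimum at ωB97M-V/def2-TZVP//B3LYP-D3(BJ)/def2-SVP in the gas phase for the 3-chlorophenyl member, 26.4 kcal/mol, is lower than that for the 2-methoxyphenyl member, 28.8 kcal/mol. Still open is a barrier for the 4-acetylphenyl member of 26.3 kcal/mol in electronic energy above the reactant at its lowest located minimum at ωB97M-V/def2-TZVP//B3LYP-D3(BJ)/def2-SVP in the gas phase. Also open is a barrier for the 3-methoxyphenyl member of 28.0 kcal/mol in electronic energy above the reactant at its lowest located minimum at ωB97M-V/def2-TZVP//B3LYP-D3(BJ)/def2-SVP in the gas phase.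

What does the saddle point look like in the two members I began with? How far have the two boron bonds come? By bond order is meant the Wiberg bond order in the IAO basis, by charge the IAO charge, at B3LYP-D3(BJ)/def2-SVP. B8-N1 has covered 47% of the way to its product bond order at the transition state of the 4-nitrophenyl member, and B8-C3 has covered 62% of the way to its product bond order. B8-N1 has covered 45% of the way to its product bond order at the transition state of the (trimethylsilyl)methyl member, and B8-C3 has covered 60% of the way to its product bond order. The optimised structures have B8-N1 measuring 1.69 Å at the transition state of the 4-nitrophenyl member and B8-N1 measuring 1.73 Å at the transition state of the (trimethylsilyl)methyl member. Where on the path does the saddle point stand? In the calculation, the transition state is central in all ten members.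

Now the products, drawn for the cyclopentyl member as `C=C=NB(C)C1CCCC1`, set against their reactants. Three para-substituted rings come out with a reaction energy of -1.8 kcal/mol in electronic energy between the reactant and the product, each at its lowest located minimum at ωB97M-V/def2-TZVP//B3LYP-D3(BJ)/def2-SVP in the gas phase for the 4-nitrophenyl member, a reaction energy of -0.6 kcal/mol in electronic energy between the reactant and the product, each at its lowest located minimum at ωB97M-V/def2-TZVP//B3LYP-D3(BJ)/def2-SVP in the gas phase for the 4-acetylphenyl member and a reaction energy of 0.1 kcal/mol in electronic energy between the reactant and the product, each at its lowest located minimum at ωB97M-V/def2-TZVP//B3LYP-D3(BJ)/def2-SVP in the gas phase for the 4-methylphenyl member. The three methoxy placements have a reaction energy of 0.7 kcal/mol in electronic energy between the reactant and the product, each at its lowest located minimum at ωB97M-V/def2-TZVP//B3LYP-D3(BJ)/def2-SVP in the gas phase for the 4-methoxyphenyl member, a reaction energy of 0.7 kcal/mol in electronic energy between the reactant and the product, each at its lowest located minimum at ωB97M-V/def2-TZVP//B3LYP-D3(BJ)/def2-SVP in the gas phase for the 3-methoxyphenyl member and a reaction energy of 2.7 kcal/mol in electronic energy between the reactant and the product, each at its lowest located minimum at ωB97M-V/def2-TZVP//B3LYP-D3(BJ)/def2-SVP in the gas phase for the 2-methoxyphenyl member. The chlorine-bearing ring stands with a reaction energy of -0.8 kcal/mol in electronic energy between the reactant and the product, each at its lowest located minimum at ωB97M-V/def2-TZVP//B3LYP-D3(BJ)/def2-SVP in the gas phase for the 3-chlorophenyl member. The three groups joined through a saturated carbon bring a reaction energy of 1.4 kcal/mol in electronic energy between the reactant and the product, each at its lowest located minimum at ωB97M-V/def2-TZVP//B3LYP-D3(BJ)/def2-SVP in the gas phase for the benzyl member, a reaction energy of 2.1 kcal/mol in electronic energy between the reactant and the product, each at its lowest located minimum at ωB97M-V/def2-TZVP//B3LYP-D3(BJ)/def2-SVP in the gas phase for the cyclopentyl member and a reaction energy of 2.2 kcal/mol in electronic energy between the reactant and the product, each at its lowest located minimum at ωB97M-V/def2-TZVP//B3LYP-D3(BJ)/def2-SVP in the gas phase for the (trimethylsilyl)methyl member.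

Does the reaction energy go along with the barrier here?

Among the ten members, in every pair that differs in both, the lower barrier in electronic energy above the reactant at its lowest located minimum at ωB97M-V/def2-TZVP//B3LYP-D3(BJ)/def2-SVP in the gas phase goes with the lower reaction energy between the reactant and the product, each at its lowest located minimum; in eight further pairs the barrier differs though the reaction energy does not.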